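`CO/[CH:3]=[CH:7]/[CH:1]=[CH:5]/C.C[CH:6]=[O:2]`

The diene `C/[CH:5]=[CH:1]/[CH:7]=[CH:3]/OC` carries a methoxy group on C3 and a methyl group on C5, the two ends of its four-carbon chain. Its partner is an aldehyde whose carbonyl carbon C6 bears a methyl group in `C[CH:6]=[O:2]` and a trifluoromethyl group in `[O:2]=[CH:6]C(F)(F)F`. Two bonds form, C5-C6 and C3-O2, while C1-C7 rises to a double bond and C3-C7, C1-C5 and C6-O2 drop to single bonds. The products are `CO[C@@H:3]1[CH:7]=[CH:1][C@H:5](C)[C@H:6](C)[O:2]1` for the methyl member and `CO[C@H:3]1[CH:7]=[CH:1][C@@H:5](C)[C@@H:6](C(F)(F)F)[O:2]1` for the trifluoromethyl member. In both members the reacting atoms form a ring of six atoms at an endo transition state. The diene is common to the pair. The one change sits on C6 itself, an atom that gains a bond, and the fluorine atoms stand on the carbon next to it.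

The forecaster reasoned from these structures alone. It reasoned that the methoxy group would concentrate electron density on C5 and raise the diene's occupied frontier orbital. The forecaster argued that the reaction would be governed by donation from the diene into the empty orbital of the carbonyl group. It thought that a trifluoromethyl group on C6 would pull electron density away and lower that empty orbital. The forecaster judged the methyl aldehyde a comparatively poor partner for the diene. The forecaster concluded that the trifluoromethyl member would have the lower barrier and that the gap would be of a definite size.

Barriers are counted from the separated molecules; unless something else is named they are given in electronic energy, in the gas phase, at ωB97M-V/def2-TZVP//B3LYP-D3(BJ)/def2-SVP. On the direction of the effect, the blind forecast that the trifluoromethyl member would have the lower barrier holds: the barrier in electronic energy above the separated molecules at ωB97M-V/def2-TZVP//B3LYP-D3(BJ)/def2-SVP in the gas phase for the trifluoromethyl member, 10.2 kcal/mol, is lower than that for the methyl member, 20.2 kcal/mol. The blind forecast of 8.0 kcal/mol for the gap by which the trifluoromethyl member would lie below the other, both barriers taken in electronic energy above the separated molecules at ωB97M-V/def2-TZVP//B3LYP-D3(BJ)/def2-SVP in the gas phase, came out 2.0 kcal/mol too small, which counts as a hit. Between the two members, the barrier in electronic energy above the separated molecules at ωB97M-V/def2-TZVP//B3LYP-D3(BJ)/def2-SVP in the gas phase of the trifluoromethyl member lies 10.0 kcal/mol below that of the methyl member.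

How far has each forming bond come at the transition state, and what happens at the atom that was changed? Bond orders are Wiberg bond orders in the IAO basis and charges are IAO charges, at B3LYP-D3(BJ)/def2-SVP. At C6 itself, the charge on C6 at the transition state of the methyl member, 0.18 e, is more positive than that at the transition state of the trifluoromethyl member, 0.12 e. Turning to C5-C6 and to the other reacting atoms, the two members are about the same in the share of its change in bond order that C5-C6 has made, the charge on C5, the charge on C3 and the charge on O2, all at the transition state. For C3-O2, which joins the aldehyde oxygen to the methoxy-bearing end of the diene, C3-O2 has covered 29% of the way to its product bond order at the transition state of the methyl member, and C3-O2 has covered 24% of the way to its product bond order at the transition state of the trifluoromethyl member.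

Within each member the two forming bonds can then be set against each other. At the transition state of the methyl member, C5-C6 is further along than C3-O2, and at the transition state of the trifluoromethyl member, C3-O2 is less advanced than C5-C6. Along the reaction path, the transition state is early in both members. At the end of the step, the reaction energy in electronic energy between the separate, relaxed molecules of the two sides at ωB97M-V/def2-TZVP//B3LYP-D3(BJ)/def2-SVP in the gas phase for the methyl member, -27.0 kcal/mol, is higher than that for the trifluoromethyl member, -35.2 kcal/mol. For comparison, the barrier in electronic energy above the separated molecules at B3LYP-D3(BJ)/def2-SVP in the gas phase for the methyl member, 15.8 kcal/mol, is higher than that for the trifluoromethyl member, 4.5 kcal/mol.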